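Read from left to right, the drawing has one molecule on one side and two on the other: `CCC[CH2:6][CH2:7][N+:5](C)(C)[O-:9]>>CCC[CH:6]=[CH2:7].C[N:5](C)[OH:9]`. As drawn, from left to right, this step is a Cope elimination.

The reactant, `CCC[CH2:6][CH2:7][N+:5](C)(C)[O-:9]`, is a tertiary amine oxide. Its nitrogen, N5, carries a formal positive charge and four substituents: two methyl groups, the oxygen O9 and a pentyl chain, attached through its methylene end C7. O9 is bonded to N5 alone, bears no hydrogen and carries a formal negative charge, which leaves the molecule neutral overall. C7 bears two hydrogens and is joined to C6, the next methylene of the chain. C6 also bears two hydrogens, one of them named H6, and a propyl group. Read along the bonds, the reacting atoms form an open chain: O9 on N5, N5 on C7, C7 on C6, and H6 on C6. The two methyl groups on N5 and the propyl group on C6 stay as drawn on both sides.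

Four bonds change between the two sides. The bond H6-C6 breaks, and the bond C7-N5 breaks. The bond H6-O9 forms. C6-C7 rises to a double bond. The right-hand side consists of two neutral molecules, with no formal charge on N5 or O9. One is `[CH2:7]=[CH:6]CCC`, a terminal alkene with the new double bond between C6 and C7. The other is `C[N:5](C)[OH:9]`, a hydroxylamine in which N5 bears the two methyl groups and O9 bears the former H6.

B3LYP-D3(BJ)/def2-SVP, gas phase, for energies, geometries and harmonic frequencies alike; in this class one molecule passes through the saddle point, and both barriers count from the reactant at its lowest located minimum. The energy that vibrations keep at absolute zero, the zero-point energy, differs between starting point and saddle point: that difference is added. A correction of -5.0 kcal/mol leads from 19.7 kcal/mol in electronic energy to 14.7 kcal/mol with zero-point energy. In the 63 reactions counted for this class the median correction is -4.3 kcal/mol, four in five from -4.8 kcal/mol to -3.5 kcal/mol. A margin of 0.8 kcal/mol around the electronic barrier less 4.3 kcal/mol took in at least four in five of these reactions: keep it for a further reaction. For this reaction the median correction gives 15.4 kcal/mol, the computed barrier 14.7 kcal/mol: a gap of 0.7 kcal/mol, inside the margin. B3LYP-D3(BJ)/def2-SVP puts this step's electronic barrier too low: on the same geometries ωB97M-V/def2-TZVP gives 27.8 kcal/mol.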